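The forecaster thought at once, on seeing the structures, of two hydrogens that would leave one carbon as a pair. Let us put the reaction on the board: `CC1CC1(C)C[CH2:5][OH:7]>>[H]/[O+:7]=[C-:5]\CC1(C)CC1C.[H][H]`. In the reactant `CC1CC1(C)C[CH2:5][OH:7]` the carbon C5 carries H5a, H5b, the hydroxyl oxygen O7 and a methylene group of the chain. On the product side we have two molecules, `[H]/[O+:7]=[C-:5]\CC1(C)CC1C` and `[H][H]`. Between the two pictures C5-H5a breaks, C5-H5b breaks, and H5a-H5b forms. The three reacting atoms C5, H5a and H5b make a ring of three at the saddle point. The hydroxyl hydrogen sits on O7 on both sides, and the dimethylcyclopropane ring is drawn the same on both sides.

Now the reasoning behind the forecast. The forecaster reasoned that two strong bonds from carbon to hydrogen would be given up for a single new bond between the hydrogens. It reasoned that the carbon left behind would draw its only real support from the lone pair of the neighbouring oxygen. The forecaster concluded that the step would be very costly, and it expected the oxygen and the alkyl chain to take something off the price. The forecaster argued that the product side would lie high above the reactant, so it expected a late transition state. On the geometry, the forecaster pictured two hydrogens that would leave unevenly. It expected H5b to stand at the greater distance from C5 and to be largely bound to its partner. It expected H5a to sit at a stretched but recognisable bonding distance from C5.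

We turn to the calculation, geometry first. At the saddle point the calculation gives 0.94 Å for H5a-H5b and 1.28 Å for C5-H5a and 1.88 Å for C5-H5b at the transition state. To read the bonding we need a convention: charges are IAO charges and bond orders are Wiberg bond orders in the IAO basis, at B3LYP-D3(BJ)/def2-SVP on the data set's geometries. With that in hand, the calculation gives C5-H5a with a bond order of 0.54 at the transition state and C5-H5b with a bond order of 0.45. The new bond appears as H5a-H5b with a bond order of 0.41, and next to it the calculation gives C5-O7 with a bond order of 1.26. On the whole set of changing bonds: on average the three forming and breaking bonds stand at 45% of their change in bond order. The two hydrogens carry a charge of 0.13 e on H5a and a charge of -0.10 e on H5b.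

How high is the saddle point? A word on the energies before we write any down: what follows is electronic energy at B3LYP-D3/TZVP in the gas phase wherever nothing else is named, with each barrier counted from the reactant as the data set optimised it on its own. The saddle point and the energies, at B3LYP-D3/TZVP, come from the RGD1 data set, which assigned the saddle point to this reaction with a trained classifier and reports no path followed from it at a DFT level; ours, on the data set's geometries, are the bond orders and charges, at B3LYP-D3(BJ)/def2-SVP. The calculation gives a barrier of 86.4 kcal/mol in electronic energy at B3LYP-D3/TZVP in the gas phase (above the reactant as the data set optimised it on its own). For the two sides of the equation it gives a 74.0 kcal/mol reaction energy in electronic energy at B3LYP-D3/TZVP in the gas phase (between the molecules of the two sides, each as the data set optimised it on its own). For the way back, dihydrogen adding to C5, it gives a reverse barrier of 12.4 kcal/mol in electronic energy at B3LYP-D3/TZVP in the gas phase (above the separate products, each as the data set optimised it on its own).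

Now we go through the forecast item by item. On the barrier: the blind forecast of 84.0 kcal/mol for the barrier in electronic energy at B3LYP-D3/TZVP in the gas phase (above the reactant as the data set optimised it on its own) lies 2.4 kcal/mol under the calculated value. On the character of the saddle point: the blind forecast that the transition state would be late does not hold: this is a central transition state. On the bond from C5 to H5a: the blind forecast of 1.28 Å for C5-H5a at the transition state is exactly the calculated value and counts as a hit. On the bond from C5 to H5b: the forecast of 1.60 Å for C5-H5b is 0.28 Å shorter than the calculated value.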